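The forecaster reasoned at once that polarity should decide how these two molecules meet.

What is drawn? The reaction is `COC(OC)[C:4](=[O:9])[CH:2]=[C:8]=[O:5].CO[C:6]#[CH:10]>>COC(OC)[c:4]1[o:9][c:6](OC)[cH:10][c:8](=[O:5])[cH:2]1`.

As drawn, from left to right, this step is a [4+2] cycloaddition of an alpha-oxoketene with an alkyne to a 4H-pyran-4-one.

Partner A is `COC(OC)[C:4](=[O:9])[CH:2]=[C:8]=[O:5]`, which bears C2, C4, O5, C8 and O9, and partner B is `[CH:10]#[C:6]OC`, which bears C6 and C10.

What do the structures offer? Partner A carries a dimethoxymethyl group on C4. The same carbon bears the carbonyl oxygen O9 and is joined to C2, and C2 is joined to the ketene carbon C8, which bears O5. Partner B has a methoxy group on C6, and C10 is its terminal carbon with one hydrogen. The product holds a six-membered ring with one oxygen in it. Two bonds form, O9-C6 and C8-C10. Reading round the ring of the product gives C4, O9, C6, C10, C8 and C2, and O5 stays on C8 as the ketone oxygen.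

Where would the two molecules engage? The forecaster reasoned that the methoxy group on C6 should push electron density onto C10. It reasoned that C8 should be the most electrophilic site of partner A. The forecaster expected C8-C10 to be the bond that develops first. The forecaster expected O9-C6 to stay long at the saddle point because O9 should be a weak nucleophile.

How high would the barrier be? The forecaster argued that two partners polarised in complementary directions should suit each other. It argued that partner A should give up its cumulene readily. The forecaster guessed a barrier height from these two features.

Where on the path would the saddle point sit? The forecaster pictured one bond partly made and the other only begun, and it concluded that the transition state should sit early.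

How long are the two forming bonds at the saddle point? The optimised structure has O9-C6 at 2.60 Å at the transition state. The forecast of 2.60 Å for O9-C6 came out exactly right, which counts as a hit. The new carbon-carbon contact comes in at C8-C10 at 2.10 Å. The forecast of 2.05 Å for C8-C10 came out 0.05 Å too short, which counts as a hit. The path ends with O9-C6 at 1.35 Å at the product end of the path and C8-C10 at 1.46 Å.

Bond orders come next: the charges are IAO charges and the bond orders are of Wiberg's kind, in the IAO basis, at B3LYP-D3(BJ)/def2-SVP. How far has each forming bond come? The bond order of C8-C10 at the transition state, 0.31, is larger than that of O9-C6, 0.03. O9-C6 stands at 3% of its change in bond order at the transition state, and C8-C10 stands at 28% of its change in bond order. On average the two forming bonds stand at 16% of their change in bond order. The blind forecast that the transition state would be early holds: the transition state is early.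

What kind of path is it? The path has a single stage, and along the path O9-C6 lags behind C8-C10.

And the bonds already present? Within partner A the saddle point carries a bond order of 1.21 for C4-C2 at the transition state, a bond order of 1.66 for O9-C4 and a bond order of 1.45 for C2-C8. The ketene unit shows a bond order of 1.95 for C8-O5, and the drawn triple bond of partner B shows a bond order of 2.39 for C6-C10.

Does charge pass between the partners? In the calculation, partner A has taken up 0.23 e of charge at the transition state, and partner B has given up 0.23 e of charge at the transition state.

What does this geometry cost in energy? Barriers are counted from the complex of the two partners; unless something else is named they are given in electronic energy, in the gas phase, at ωB97M-V/def2-TZVP//B3LYP-D3(BJ)/def2-SVP. Start with the two partners pulled out of shape and then brought into contact. The 18.0 kcal/mol of electronic energy to distort partner A, the 6.0 kcal/mol of electronic energy to distort partner B and the electronic interaction energy of -19.1 kcal/mol between them add up to the barrier of 4.9 kcal/mol in electronic energy above the separated molecules at B3LYP-D3(BJ)/def2-SVP in the gas phase. Beside that barrier stands a 10.7 kcal/mol barrier in electronic energy above the complex of the two partners at B3LYP-D3(BJ)/def2-SVP in the gas phase. Keep basis-set superposition in mind: with a double-zeta basis, partners that sit close use each other's basis functions, so the complex and the saddle point both come out a few kcal/mol too low relative to the separated molecules. The electronic distortion energy of partner B at B3LYP-D3(BJ)/def2-SVP in the gas phase, 6.0 kcal/mol, is smaller than that of partner A, 18.0 kcal/mol.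

What does a surrounding medium do? Going from the gas phase to the SMD (solvation model based on density) continuum model of toluene at B3LYP-D3(BJ)/def2-SVP, in electronic energy, raises the barrier, counted from the separated molecules, by 1.4 kcal/mol. Going from the gas phase to the SMD (solvation model based on density) continuum model of acetonitrile at B3LYP-D3(BJ)/def2-SVP, in electronic energy, raises the barrier, counted from the separated molecules, by 2.3 kcal/mol.

How far does the whole step run? It has a reaction energy in electronic energy between the minima at the two ends of the path at ωB97M-V/def2-TZVP//B3LYP-D3(BJ)/def2-SVP in the gas phase that comes to -64.3 kcal/mol.

How high is the climb from the complex? The calculation gives a 15.8 kcal/mol barrier in electronic energy above the complex of the two partners at ωB97M-V/def2-TZVP//B3LYP-D3(BJ)/def2-SVP in the gas phase. The blind forecast of 12.0 kcal/mol for the barrier in electronic energy above the complex of the two partners at ωB97M-V/def2-TZVP//B3LYP-D3(BJ)/def2-SVP in the gas phase came out 3.8 kcal/mol too low.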